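`CO[C@@H:6](C)[CH2:9][O:2][C:5](C)=[O:8]`

C6 carries a methoxy group, a methyl group and the hydrogen H6 in `CO[C@@H:6](C)[CH2:9][O:2][C:5](C)=[O:8]>>CO[C:6](C)=[CH2:9].C[C:5](=[O:2])[OH:8]`. Its neighbour C9 is a methylene carbon bound to O2. The oxygen O2 belongs to an acetate group, whose carbon C5 also holds the carbonyl oxygen O8.

As drawn, from left to right, this step is an ester pyrolysis (syn elimination of an acid from a carboxylic or carbonic ester).

Reading the two sides of the drawing, H6-O8 forms, while H6-C6 and C9-O2 break. C6-C9 rises to a double bond, O2-C5 rises to a double bond, and C5-O8 drops to a single bond.

The forecaster reasoned that the methoxy oxygen could feed electron density into C6 as H6 departed, and that the enol ether product should gain from its oxygen. The barrier should then lie below that of ethyl acetate losing acetic acid. The forecaster argued that C9-O2 was the weakest bond in play and expected it to change before H6-O8. The forecaster pictured one stage through one transition state, and it expected that state to be central with a roughly symmetric ring.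

Two conventions apply from here on. Energies are given in electronic energy at B3LYP-D3(BJ)/def2-SVP in the gas phase and a barrier is counted from the minimum at the reactant end of the path, unless something else is named. Bond orders are Wiberg bond orders in the IAO basis.

How many stages does the path have? The blind forecast that the path would run in one stage holds: the path runs in one stage.

The bonds to watch are H6-O8, H6-C6 and C9-O2: at 48% of the stretch of the path in which the bonds change, the electronic energy at B3LYP-D3(BJ)/def2-SVP in the gas phase is 41.6 kcal/mol above the minimum at the reactant end of the path, with H6-O8 at 1.59 Å (bond order 0.11), H6-C6 at 1.10 Å (0.77), C9-O2 at 1.83 Å (0.70).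

Where does the transition state lie? The transition state comes at 69% of the stretch of the path in which the bonds change.

How far have the three bonds come at that point? The blind forecast that the transition state would be central holds: at the transition state the three forming and breaking bonds stand, on average, at 52% of their change in bond order; under 40% counts as early and over 60% as late, so it is central; the per cent of the stretch measures something else, the place on the way.

How high is the climb to it? The calculation gives a barrier of 56.1 kcal/mol at ωB97M-V/def2-TZVP//B3LYP-D3(BJ)/def2-SVP in the gas phase, in electronic energy, above the minimum at the reactant end of the path. The path itself has a barrier of 50.7 kcal/mol at B3LYP-D3(BJ)/def2-SVP in the gas phase, in electronic energy, above the minimum at the reactant end of the path. The blind forecast of 39.0 kcal/mol for the barrier in electronic energy above the minimum at the reactant end of the path at B3LYP-D3(BJ)/def2-SVP in the gas phase turned out 11.7 kcal/mol too low.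

Do C9-O2 and H6-O8 change one after the other? The blind forecast that C9-O2 would change before H6-O8 along the path has the numbers leaning for it: the bond orders at the point before the transition state put C9-O2 ahead, though its lead is not wide enough on every measure for a firm call.

Then H6-O8, H6-C6 and C9-O2 appear once more: at 96% of the stretch of the path in which the bonds change, the electronic energy at B3LYP-D3(BJ)/def2-SVP in the gas phase is 32.9 kcal/mol above the minimum at the reactant end of the path, with H6-O8 at 0.99 Å (bond order 0.75), H6-C6 at 1.81 Å (0.08), C9-O2 at 2.18 Å (0.08).

The point at 96% of that stretch is not the path's end: its energy stands 25.5 kcal/mol above the minimum at the product end of the path. The step as a whole has a reaction energy of 7.4 kcal/mol at B3LYP-D3(BJ)/def2-SVP in the gas phase, in electronic energy, between the minima at the two ends of the path.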